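Read from the drawing, `C[c:1]1nc[cH:7][n:8][n:9]1.CS[C:2]#[C:5]C>>CS[c:2]1[c:1](C)nc[cH:7][c:5]1C.[N:8]#[N:9]` has a methyl group on C1 and a hydrogen on C7 of the ring, and a methylthio group on C2 and a methyl group on C5 of the alkyne. As drawn, from left to right, this step is a Diels-Alder reaction of a triazine or pyridazine with an alkyne in which dinitrogen leaves in the same kinetic step. From the saddle point the path followed at this level leads down to the aromatic ring and dinitrogen and passes the bicyclic adduct's geometry without stopping at a minimum. On the left, `C[c:1]1nc[cH:7][n:8][n:9]1` is a six-membered ring of three nitrogen and three carbon atoms, with N8 and N9 as neighbours, N9 bonded to C1 and N8 bonded to C7; the remaining ring nitrogen, unlabelled, is also bonded to C1. `C[C:5]#[C:2]SC` is the alkyne, with C2 and C5 joined by a triple bond. On the right, `CS[c:2]1[c:5](C)[cH:7]cn[c:1]1C` is a pyridine, a six-membered ring with one nitrogen atom, and `[N:8]#[N:9]` is dinitrogen. Two bonds are new on the product side: C1-C2 forms and C7-C5 forms. Two are gone: C1-N9 breaks and N8-C7 breaks. N9 and N8 leave the ring as the two atoms of dinitrogen, joined there by a triple bond. In the pyridine, C2 has C1 and C5 as ring neighbours, each bearing a methyl group, and C1 is bonded to the ring nitrogen. C2-C5, the triple bond of the alkyne on the left, is a ring bond there. The comparison is of electronic energies in the gas phase; each reaction energy is taken between the separate, relaxed molecules of the two sides; only the level of the energy changes: the geometries are those of B3LYP-D3(BJ)/def2-SVP. For this step the calculation gives a reaction energy of -94.2 kcal/mol at M06-2X/def2-TZVP and of -96.4 kcal/mol at ωB97M-V/def2-TZVP; that is a shift of -2.2 kcal/mol. Within the class, over 156 counted steps, the median shift is -1.3 kcal/mol and eight of ten fall between -2.0 kcal/mol and -0.8 kcal/mol; this step, one of those counted, lies under that span. As to a further step of the class, the estimate of the reaction energy at ωB97M-V/def2-TZVP is the value at M06-2X/def2-TZVP less 1.3 kcal/mol; the margin is 0.7 kcal/mol, as far as that span reaches from the median; it is the shift's spread that the margin measures: how near either level comes to the true value is another matter. Applied to this step, the rule turns -94.2 kcal/mol into -95.5 kcal/mol (less 1.3 kcal/mol); the calculation at ωB97M-V/def2-TZVP has -96.4 kcal/mol, 0.9 kcal/mol away, outside the margin.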